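`N#C[c:4]1[cH:3][cH:9]o[cH:8]1.C1CC1[CH:2]=[O:5]>>N#C[C:4]1=[CH:3][C@H:9]2O[C@@H:8]1[C@@H:2](C1CC1)[O:5]2`

`CO[c:4]1[cH:3][cH:9]o[cH:8]1.C1CC1[CH:2]=[O:5]>>CO[C:4]1=[CH:3][C@H:9]2O[C@@H:8]1[C@@H:2](C1CC1)[O:5]2`

Read from left to right, both reactions drawn here are of one class: each is a hetero-Diels-Alder reaction of a diene with a heterodienophile.

In the cyano member and in the methoxy member alike, the heterodienophile is cyclopropanecarbaldehyde, whose carbonyl carbon C2 carries the cyclopropyl ring and is double-bonded to O5. The diene in each is a furan, a five-membered ring of one oxygen and the carbons C8, C4, C3 and C9, with the ring oxygen joined to C8 and C9. Two bonds form: C8-C2 joins a furan carbon to the carbonyl carbon, and C9-O5 joins the other carbon beside the ring oxygen to the carbonyl oxygen. As drawn, no bond breaks. C2-O5 drops to a single bond, C8-C4 and C3-C9 each drop to a single bond, and C4-C3 rises to a double bond. The one group that changes is the substituent on C4: a cyano group in the cyano member, a methoxy group, attached through its oxygen, in the methoxy member. C4 forms no new bond to the aldehyde; it stands next to C8, which does. Each product is a bridged bicycle with C8 and C9 as bridgeheads, linked by the original ring oxygen, by the pair C2 and O5, and by the pair C4 and C3.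

The kind of energy and the level stay the same throughout: electronic energy, at B3LYP-D3(BJ)/def2-SVP; the energies in both media rest on the geometries optimised in the gas phase; the zero of both barriers is the separated molecules; gaps of 1.0 kcal/mol or less are left uncalled.

In the gas phase the calculation gives 27.3 kcal/mol for the cyano member and 21.6 kcal/mol for the methoxy member; the methoxy member's is the lower by 5.7 kcal/mol.

In a conductor-like polarizable continuum model of toluene, the cyano member has a barrier of 27.8 kcal/mol and the methoxy member one of 21.0 kcal/mol; between the two lies a gap of 6.8 kcal/mol, the methoxy member being the lower.

Set against the gas phase, the conductor-like model of toluene moves the cyano member's barrier by +0.5 kcal/mol and the methoxy member's by -0.6 kcal/mol; with its sign, as the methoxy member's barrier less the cyano member's, the gap reads -5.7 kcal/mol and then -6.8 kcal/mol: a move of 1.1 kcal/mol.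

Taking the counted pairs of the class together, 507 pairs of 515 reactions, 0.5 kcal/mol is the median size of a barrier's move and 0.3 kcal/mol that of a gap's; eight of ten gaps move by 0.7 kcal/mol or less; 355 of the pairs have a gap that is called in the gas phase: in the conductor-like model of toluene the order is kept in 337 of these, turned round in none and too close to call in 18; the count holds this pair too.

For a further pair of this class, the gap in the gas phase stands for the gap in the conductor-like model of toluene, give or take 0.7 kcal/mol in eight cases of ten; against a gap's 0.3 kcal/mol, a barrier's own median move is 0.5 kcal/mol: more, but not twice as much; these numbers leave aside how near the continuum model comes to the truth.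

This pair's own move of the gap, 1.1 kcal/mol, lies beyond the 0.7 kcal/mol of eight in ten; the order of the two holds, with the methoxy member the lower in the gas phase as in the conductor-like model of toluene.

How often such an estimate holds was counted on some computed cases of the class; for further cases it may hold less often.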